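Which bonds have to be made and broken in `CCC/[CH:7]=[S+:8]/[O-:4].CC(=O)[C:5]#[CH:6]>>CCC[C@H:7]1[S:8][O:4][C:5](C(C)=O)=[CH:6]1`? Two bonds form, C7-C6 and O4-C5. None is lost outright: as drawn, C7-S8 drops to a single bond, and C6-C5 goes from a triple to a double bond. As drawn, from left to right, this step is a 1,3-dipolar cycloaddition of a sulfine (a thiocarbonyl oxide) to an alkyne.

Now read the partners, class. On one side, C7 carries the propyl group and one hydrogen, and it is double-bonded to S8, which has a formal plus charge and is joined to O4, with its formal minus charge. On the other side, C5 carries the acetyl group and C6 carries the terminal hydrogen. What does the new ring look like? The product as drawn has a five-membered ring running C7, S8, O4, C5, C6, and the propyl group stays on C7. At the saddle point, the reacting atoms form a ring of five atoms.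

Where was that saddle point found? It was optimised at B3LYP-D3(BJ)/def2-SVP, along with the minima on both sides, and every other level you will meet today is a single point on those geometries. So you have three questions. How high is the barrier? What energy separates the two sides? How far do those numbers differ from level to level?

Let's begin at the level of the geometry. For the energies, what follows is electronic energy at B3LYP-D3(BJ)/def2-SVP in the gas phase wherever nothing else is named, with each barrier counted from the separated molecules. The calculation gives a barrier in electronic energy above the separated molecules at B3LYP-D3(BJ)/def2-SVP in the gas phase that comes to 5.9 kcal/mol. Between the two sides, you have a -69.7 kcal/mol reaction energy in electronic energy between the separate, relaxed molecules of the two sides at B3LYP-D3(BJ)/def2-SVP in the gas phase.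

What happens with another basis set? The first single point yields a barrier in electronic energy above the separated molecules at B3LYP-D3(BJ)/def2-TZVP//B3LYP-D3(BJ)/def2-SVP in the gas phase that comes to 13.5 kcal/mol. In electronic energy in the gas phase, the change from B3LYP-D3(BJ)/def2-SVP to B3LYP-D3(BJ)/def2-TZVP//B3LYP-D3(BJ)/def2-SVP raises the barrier, counted from the separated molecules, by 7.6 kcal/mol. For the two sides, you now read a -49.7 kcal/mol reaction energy in electronic energy between the separate, relaxed molecules of the two sides at B3LYP-D3(BJ)/def2-TZVP//B3LYP-D3(BJ)/def2-SVP in the gas phase.

Next comes a level with another functional and another basis set. Here you find a barrier in electronic energy above the separated molecules at M06-2X/6-31G(d)//B3LYP-D3(BJ)/def2-SVP in the gas phase that comes to 10.1 kcal/mol. In electronic energy in the gas phase, the change from B3LYP-D3(BJ)/def2-SVP to M06-2X/6-31G(d)//B3LYP-D3(BJ)/def2-SVP raises the barrier, counted from the separated molecules, by 4.2 kcal/mol. The two sides are separated by a -73.1 kcal/mol reaction energy in electronic energy between the separate, relaxed molecules of the two sides at M06-2X/6-31G(d)//B3LYP-D3(BJ)/def2-SVP in the gas phase.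

The last level has the basis set of the first single point, with another functional. What does it give? The computed value is a barrier in electronic energy above the separated molecules at ωB97X-D/def2-TZVP//B3LYP-D3(BJ)/def2-SVP in the gas phase that comes to 19.0 kcal/mol. Across the step, you get a -54.1 kcal/mol reaction energy in electronic energy between the separate, relaxed molecules of the two sides at ωB97X-D/def2-TZVP//B3LYP-D3(BJ)/def2-SVP in the gas phase. In electronic energy in the gas phase, the change from B3LYP-D3(BJ)/def2-SVP to ωB97X-D/def2-TZVP//B3LYP-D3(BJ)/def2-SVP raises the barrier, counted from the separated molecules, by 13.1 kcal/mol.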